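I start with what is drawn. The methoxycarbonyl member is `COC(=O)[C:7]1=[CH:4][CH:6]=[CH:1][CH2:9][S:2]1`. The ethoxy member is `CCO[C:7]1=[CH:4][CH:6]=[CH:1][CH2:9][S:2]1`. Each is a six-membered ring. C9 is the saturated ring carbon, a methylene bonded to S2 and C1. C7 is bonded to S2 and C4. One member carries a methoxycarbonyl group on C7, and the other carries an ethoxy group on C7. Nothing else differs.

Now the reaction, drawn for the methoxycarbonyl member: `COC(=O)[C:7]1=[CH:4][CH:6]=[CH:1][CH2:9][S:2]1>>COC(=O)[C:7](/[CH:4]=[CH:6]\[CH:1]=[CH2:9])=[S:2]`. S2-C9 breaks and the ring opens. S2-C7 rises to a double bond. C9-C1 and C6-C4 each rise to a double bond. C1-C6 and C4-C7 each drop to a single bond. The changed group stands on a reacting atom, right beside the sulfur of the bond that breaks.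

A blind forecast made from the structures comes in here. The forecaster reasoned that a thiocarbonyl group would be a weak double bond. It reasoned that the stability of this emerging group should guide the barrier. The forecaster argued that the ethoxy oxygen would donate a lone pair into the developing double bond, and that this donation would help the transition state more than the ring. The forecaster mistakenly thought the methoxycarbonyl group would enjoy push-pull conjugation in the reactant, and that this conjugation would be lost on opening; in fact this group and the sulfur donor both sit on C7, so the two are only cross-conjugated. It concluded that this group would stabilise the starting point more than the transition state. The forecaster expected the ethoxy member to have the lower barrier, and it guessed a size for the gap.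

Unless the sentence names something else, read every energy as electronic energy at ωB97M-V/def2-TZVP on geometries from B3LYP-D3(BJ)/def2-SVP in the gas phase and every barrier as measured from the reactant at its lowest located minimum. The blind forecast that the ethoxy member would have the lower barrier holds: the barrier in electronic energy above the reactant at its lowest located minimum at ωB97M-V/def2-TZVP//B3LYP-D3(BJ)/def2-SVP in the gas phase for the methoxycarbonyl member, 35.8 kcal/mol, is higher than that for the ethoxy member, 26.1 kcal/mol. On the size of the gap, the blind forecast of 3.0 kcal/mol for the gap by which the ethoxy member would lie below the other, both barriers taken in electronic energy above the reactant at its lowest located minimum at ωB97M-V/def2-TZVP//B3LYP-D3(BJ)/def2-SVP in the gas phase, came out 6.7 kcal/mol too small. In the calculation, from one member to the other, the barrier in electronic energy above the reactant at its lowest located minimum at ωB97M-V/def2-TZVP//B3LYP-D3(BJ)/def2-SVP in the gas phase of the ethoxy member lies 9.7 kcal/mol below that of the methoxycarbonyl member. The energies taken straight from the geometry stage give a second pair of barriers. The barrier in electronic energy above the reactant at its lowest located minimum at B3LYP-D3(BJ)/def2-SVP in the gas phase for the ethoxy member, 17.7 kcal/mol, is lower than that for the methoxycarbonyl member, 28.5 kcal/mol.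

Now I look inside each transition state. The change sits on C7, and the bond that breaks starts at its neighbour S2. I ask about S2-C9. The bond orders are of Wiberg's kind, in the IAO basis, at B3LYP-D3(BJ)/def2-SVP. The optimised structures say that the share of its change in bond order that S2-C9 has made at the transition state of the methoxycarbonyl member, 77%, is larger than that at the transition state of the ethoxy member, 62%. Now I place the saddle point on its path. The transition state is late in both members.

Then I ask where the step ends. The methoxycarbonyl member opens to `C=C/C=C\C(=S)C(=O)OC`, and the ethoxy member opens to `C=C/C=C\C(=S)OCC`. The reaction energy in electronic energy between the reactant and the product, each at its lowest located minimum at ωB97M-V/def2-TZVP//B3LYP-D3(BJ)/def2-SVP in the gas phase for the methoxycarbonyl member, 25.3 kcal/mol, is higher than that for the ethoxy member, 6.4 kcal/mol.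

Does the share of change in S2-C9 go along with the barrier here? In this pair the lower barrier in electronic energy above the reactant at its lowest located minimum at ωB97M-V/def2-TZVP//B3LYP-D3(BJ)/def2-SVP in the gas phase goes with the smaller share of its change in bond order that S2-C9 has made at the transition state.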